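Start with the bonds, reading them straight off the step: `[Cu:1]<-1(<-[C:2]2N(C(C)C)C=CN2C(C)C)(<-[CH2:5]=[CH:7]1C[NH:3]c1nc(c(C(=O)c2sc(cc2)Cl)s1)N)[B:4]1[O:6]C(C)(C(C)(C)O1)C>>[Cu:1](<-[C:2]1N(C(C)C)C=CN1C(C)C)[C@@H:7]([CH2:5][B:4]1[O:6]C(C(O1)(C)C)(C)C)C[NH:3]c1nc(N)c(C(=O)c2sc(Cl)cc2)s1`. As the drawing has it, C5-B4 forms, and Cu1-B4 and Cu1-C5 break. The drawing shows an insertion of an alkene into a copper-boron bond that leaves copper on the inner carbon. Copper holds the pinacol boryl group through B4 and the alkene side-on through C5 and C7. C5 is the terminal carbon, and C7 carries a methylene leading to an amine nitrogen, whose aminothiazole ends in a chlorothiophene ketone. The ligands of Cu1 at the start include a diisopropyl imidazolylidene carbene. Behind both energies and geometries stands a neural network potential named OrbMol v2; OrbMol v2 approximates ωB97M-V/def2-TZVPD, and a small network trained at this level on like steps corrected both geometries and energies. All three points were computed as singlets, and the drawing fixed the direction of addition, the calculation did not find it, and the direction that puts Cu1 on C5 is not told here. No other reactive group of the molecule was tested.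

The forecaster saw the structures, the type of step, the method and a remark on the start, but no number. The forecaster judged the boryl group a strong sigma donor sitting high in energy, with the compact, electron-rich carbene keeping copper able to push density into the alkene. It expected an easy concerted migration, with the isopropyl arms adding little crowding. It reasoned that unhindered C5 would take boron while C7 stayed on copper, helped a little by the pull of the nearby nitrogen. With no aryl group on the alkene to spread charge, it expected a moderate barrier, and it judged the electron-poor aminothiazole ketone too remote to help beyond a faint contact through the amine hydrogen. At the transition state, it pictured the empty boron orbital taking density from C5 while the copper-boron bond stretched only modestly, with boron still bridged. It reasoned that trading a weak copper-boron bond and a pi bond for strong carbon-boron and carbon-copper sigma bonds would make the step clearly downhill, and that the linear alkyl copper product would relieve crowding at the metal.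

Energies are gas-phase electronic energy, measured from the first minimum. The complex faces a climb of 8.7 kcal/mol to the saddle point. The barrier belongs to one initial conformer. The guess of 11.0 kcal/mol for the barrier proved 2.3 kcal/mol too high. The end lies 32.0 kcal/mol below the start, which leaves 40.7 kcal/mol for the reverse step. The guess for end minus start, -25.0 kcal/mol, lay 7.0 kcal/mol too high.

Now the geometry, starting at the metal. Cu1-B4 goes from 2.04 Å before the step to 2.06 Å at the transition state, and the forecast of 2.14 Å for Cu1-B4 at the saddle proved 0.08 Å too long. Cu1-C5 passes from 2.05 Å through 1.98 Å at the transition state to 2.97 Å. Cu1-C7 reads 2.04 Å at the saddle point, against 2.14 Å before the step and 1.96 Å after the step, and Cu1-C2 is 1.92 Å at the transition state, against 1.98 Å before the step and 1.94 Å after the step. Then the old alkene and the new bond to boron. Before the step C7-C5 is 1.38 Å, at the saddle point 1.47 Å, after the step 1.56 Å. C5-B4 is 1.56 Å after the step, and no length is given for C5-B4 at the saddle, where the method is less sure. One last contact to note: H3 sits on the amine nitrogen and O6 in the boron ring. The contact H3···O6 moves from 2.1 Å through 2.0 Å at the saddle point to 1.9 Å.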